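Two bonds to make and two to break in `COC(=O)O[c:3]1nc[cH:2][n:6][n:4]1.Clc1cccc([C:7]#[CH:8])c1>>COC(=O)O[c:3]1nc[cH:2][cH:8][c:7]1-c1cccc(Cl)c1.[N:6]#[N:4]`: C3-C7 and C2-C8 form, C3-N4 and N6-C2 break. I start with the left side. The six-membered ring holds three nitrogens, and N4 and N6 are bonded to each other. C3 stands between N4 and the third ring nitrogen and carries a methyl carbonate group through oxygen. C2 is bonded to N6 and carries a hydrogen. The alkyne has two ends: C7 bears a chlorophenyl group and C8 bears a hydrogen.

Now the right side. C3 is bonded to C7, and C2 is bonded to C8. N4 and N6 have left the ring as dinitrogen. The new six-membered ring holds one nitrogen, and the chlorophenyl group stands on C7, beside the carbon with the carbonate group.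

What happens between these two ends? The saddle point and the minima on both sides were optimised at B3LYP-D3(BJ)/def2-SVP. Every other level I use is a single point on those geometries. As drawn, from left to right, this step is a Diels-Alder reaction of a triazine or pyridazine with an alkyne in which dinitrogen leaves in the same kinetic step. From the saddle point the path followed at this level leads down to the aromatic ring and dinitrogen and passes the bicyclic adduct's geometry without stopping at a minimum.

That leaves the numbers. How high is the saddle point? What does the whole step come to? How far do these values differ from level to level? I need a convention before I write any energy down. Unless the sentence names something else, read every energy as electronic energy at B3LYP-D3(BJ)/def2-SVP in the gas phase and every barrier as measured from the separated molecules.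

I begin with the geometry's own level. For the saddle point, the calculation gives a 15.6 kcal/mol barrier at B3LYP-D3(BJ)/def2-SVP in the gas phase, in electronic energy, above the separated molecules. For the whole step, I write down a -100.3 kcal/mol reaction energy at B3LYP-D3(BJ)/def2-SVP in the gas phase, in electronic energy, between the separate, relaxed molecules of the two sides.

Now I keep the geometries and change the level. The saddle point now stands at a 29.9 kcal/mol barrier at B3LYP/def2-SVP//B3LYP-D3(BJ)/def2-SVP in the gas phase, in electronic energy, above the separated molecules. The two sides of the step are separated by a -92.6 kcal/mol reaction energy at B3LYP/def2-SVP//B3LYP-D3(BJ)/def2-SVP in the gas phase, in electronic energy, between the separate, relaxed molecules of the two sides. I note the shift at once: from B3LYP-D3(BJ)/def2-SVP to B3LYP/def2-SVP//B3LYP-D3(BJ)/def2-SVP the barrier, counted from the separated molecules, rises by 14.3 kcal/mol; both barriers are in electronic energy in the gas phase.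

One more level remains. On the same structures, I get a 13.2 kcal/mol barrier at PBE0-D3(BJ)/def2-SVP//B3LYP-D3(BJ)/def2-SVP in the gas phase, in electronic energy, above the separated molecules. The whole step comes out as a -101.5 kcal/mol reaction energy at PBE0-D3(BJ)/def2-SVP//B3LYP-D3(BJ)/def2-SVP in the gas phase, in electronic energy, between the separate, relaxed molecules of the two sides. I close with the shift for this level: from B3LYP-D3(BJ)/def2-SVP to PBE0-D3(BJ)/def2-SVP//B3LYP-D3(BJ)/def2-SVP the barrier, counted from the separated molecules, falls by 2.4 kcal/mol; both barriers are in electronic energy in the gas phase.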